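The bonds to be made and broken are read by their atom labels from the reaction as drawn: `COC(=O)[c:6]1[n:5][n:8][cH:4][n:3][n:11]1.CS[C:2]#[CH:7]>>COC(=O)[C@@:6]12[N:5]=[N:8][C@@H:4]([N:3]=[N:11]1)[CH:7]=[C:2]2SC`. The step drawn here, read from left to right, is a Diels-Alder reaction of an azine with an alkyne. Two bonds form: C6-C2 joins the ring carbon bearing the methyl ester group to the alkyne carbon bearing the methylsulfanyl group, and C4-C7 joins the ring carbon bearing a hydrogen to the alkyne carbon bearing a hydrogen. No bond breaks outright. On the left, `COC(=O)[c:6]1[n:5][n:8][cH:4][n:3][n:11]1` is a tetrazine, a six-membered ring of four nitrogens and two carbons. Its partner, `[CH:7]#[C:2]SC`, is a terminal alkyne. On the right stands a single bicyclic molecule, `COC(=O)[C@:6]12[N:5]=[N:8][C@H:4]([CH:7]=[C:2]1SC)[N:3]=[N:11]2`, with C6 and C4 as its bridgeheads, joined by three bridges of two atoms each: N5-N8, N11-N3 and C2-C7. C2-C7, a triple bond on the left, drops to a double bond. N5-N8 and N11-N3 each rise to a double bond. C6-N5, C6-N11, N3-C4 and N8-C4 each drop to a single bond. Energies, geometries and harmonic frequencies alike come from B3LYP-D3(BJ)/def2-SVP, gas phase; in this class two molecules become one; both reaction energies are differences between the separate, relaxed molecules of the two sides, product side less reactant side. This step has an electronic reaction energy of -44.0 kcal/mol; with zero-point energy it stands at -40.7 kcal/mol: a correction of +3.3 kcal/mol. Every vibration keeps some energy even at absolute zero, its zero-point energy, and the correction is the change of that energy; one molecule made from two has more vibrations than the two had together. Across all classes, over 30,156 computed steps in which two molecules become one (none larger than 28 non-hydrogen atoms), the median of the corrections is +4.5 kcal/mol and four in five fall between +3.4 kcal/mol and +5.6 kcal/mol; for a step whose class is not counted, that gives the rule by the count of molecules: electronic reaction energy plus 4.5 kcal/mol, margin 1.1 kcal/mol. That count is mostly of cycloadditions, though, and a whole class of any kind can lie outside its margin. +3.5 kcal/mol is the median correction of 182 counted steps of this one class; four in five of them lie from +3.0 kcal/mol to +3.9 kcal/mol; this step lies inside that range. To estimate the reaction energy with zero-point energy of a further step of this class, add 3.5 kcal/mol to its electronic reaction energy and allow a margin of 0.5 kcal/mol, that range's farthest reach from its median, which covers at least four in five of the counted steps; the margins told here describe the correction's spread, not the reaction energy's accuracy. Worked on this step, the rule by the count of molecules gives -39.5 kcal/mol; the calculation has -40.7 kcal/mol; the two lie 1.2 kcal/mol apart, outside the count's margin of 1.1 kcal/mol. The class's rule on this step: -44.0 kcal/mol plus 3.5 kcal/mol gives -40.5 kcal/mol, which lies 0.2 kcal/mol from the computed -40.7 kcal/mol, inside the class's margin of 0.5 kcal/mol; here the class's rule comes nearer.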